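Notes to self on this pair, starting from the drawings. The azide `N#Cc1cccc([N:5]=[N+:1]=[N-:7])c1` has its aryl ring on N5, with the cyano group meta to the azide on that ring. N1 sits in the middle of the chain, and N7 is the bare terminal nitrogen. The alkene `C/[CH:9]=[CH:6]/[N+](=O)[O-]` has two different ends: C6 carries the nitro group, C9 carries the methyl group, and each keeps one hydrogen.

Either end of the azide can reach either end of the alkene, and that is the fork. Pairing N5 with C6 and N7 with C9 gives `N#Cc1cccc([N:5]=[N+:1]=[N-:7])c1.C/[CH:9]=[CH:6]/[N+](=O)[O-]>>C[C@@H:9]1[N:7]=[N:1][N:5](c2cccc(C#N)c2)[C@H:6]1[N+](=O)[O-]`. Here N5-C6 and N7-C9 form. I'll call this the substituted-nitrogen path. In its product the nitro-bearing carbon sits on the aryl-bearing nitrogen. Pairing the other way gives `N#Cc1cccc([N:5]=[N+:1]=[N-:7])c1.C/[CH:9]=[CH:6]/[N+](=O)[O-]>>C[C@H:9]1[N:5](c2cccc(C#N)c2)[N:1]=[N:7][C@@H:6]1[N+](=O)[O-]`, where N5-C9 and N7-C6 form. This one is the terminal-nitrogen path, with the nitro-bearing carbon on N7 and the methyl-bearing carbon on the aryl-bearing nitrogen. Either way two new bonds form, C6-C9 and N1-N5 drop to single bonds, and the product as drawn has a five-membered ring of three nitrogens and two carbons.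

What would one guess from the structures alone? The forecaster reasoned that the nitro group would pull density out of the double bond and leave C9 as the most electrophilic site. It mistook N7 for the most nucleophilic end, which in an azide is the substituted nitrogen, here N5. It argued that N5 would lose lone-pair character into the aryl ring and, on the same mistaken view, be the less nucleophilic end. It thought that the cyano group would make N5 still less willing to attack. It judged that the opposite pairing would build charge at the nitro-bearing carbon and push the aryl group toward the methyl group. The forecaster expected that the substituted-nitrogen path would have the lower barrier.

Here the level is ωB97M-V/def2-TZVP//B3LYP-D3(BJ)/def2-SVP in the gas phase, energies are told in electronic energy and a barrier is measured from the separated molecules, save where something else is named. On the two barriers: the blind forecast that the nitro-bearing carbon at substituted nitrogen path would have the lower barrier does not hold: the barrier in electronic energy above the separated molecules at ωB97M-V/def2-TZVP//B3LYP-D3(BJ)/def2-SVP in the gas phase on the nitro-bearing carbon at substituted nitrogen path, 19.2 kcal/mol, and that on the nitro-bearing carbon at terminal nitrogen path, 18.7 kcal/mol, are about the same.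

Put as a gap, the barrier in electronic energy above the separated molecules at ωB97M-V/def2-TZVP//B3LYP-D3(BJ)/def2-SVP in the gas phase of the nitro-bearing carbon at terminal nitrogen path and that of the nitro-bearing carbon at substituted nitrogen path lie 0.5 kcal/mol apart, which counts as about the same. The nitro-bearing carbon at terminal nitrogen path and the nitro-bearing carbon at substituted nitrogen path lie too close to name a winner.

Next, the saddle points themselves. By bond order is meant the Wiberg bond order in the IAO basis, by charge the IAO charge, at B3LYP-D3(BJ)/def2-SVP. What do the two have in common? Set beside each other, the two paths are about the same in the mean share of their change in bond order that the two forming bonds have made, the charge on N5 and the charge on N7, all at the transition state. The transition state is early in both paths.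

Now what differs. How evenly do the two new bonds of each path form? The synchronicity at the transition state of the nitro-bearing carbon at substituted nitrogen path, 0.85, is smaller than that at the transition state of the nitro-bearing carbon at terminal nitrogen path, 0.96. At the transition state of the nitro-bearing carbon at terminal nitrogen path, N5-C9 and N7-C6 are about equally far along.

Then the alkene carbons, read atom by atom, with the nitro group on C6 and the methyl group on C9 in both paths. The two carbons carry -0.08 e on C6 at the transition state of the nitro-bearing carbon at substituted nitrogen path and -0.10 e on C9. In the other pairing they carry -0.05 e on C9 at the transition state of the nitro-bearing carbon at terminal nitrogen path and -0.13 e on C6.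

Then the products: one ring with the nitro-bearing carbon on N5, the other with it on N7. The reaction energy in electronic energy between the separate, relaxed molecules of the two sides at ωB97M-V/def2-TZVP//B3LYP-D3(BJ)/def2-SVP in the gas phase on the nitro-bearing carbon at substituted nitrogen path, -31.1 kcal/mol, is lower than that on the nitro-bearing carbon at terminal nitrogen path, -27.7 kcal/mol.

One last check on the gap: the barrier in electronic energy above the separated molecules at B3LYP-D3(BJ)/def2-SVP in the gas phase on the nitro-bearing carbon at substituted nitrogen path, 12.8 kcal/mol, and that on the nitro-bearing carbon at terminal nitrogen path, 13.0 kcal/mol, are about the same.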